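This case starts from a forecast made with the drawn structures in view and with no number of the calculation in hand. What could be seen was the reaction as drawn, `COC(=O)[C:2]#[N+:8][N-:6]C.C1CC1[C:5]#[CH:7]>>COC(=O)[c:2]1[n:8][n:6](C)[cH:7][c:5]1C1CC1`. As drawn, from left to right, this step is a 1,3-dipolar cycloaddition of a nitrile imine to an alkyne. Partner A is `C[N-:6][N+:8]#[C:2]C(=O)OC`, which bears C2, N6 and N8, and partner B is `[CH:7]#[C:5]C1CC1`, which bears C5 and C7. In partner A, C2 bears the ester group, N6 bears the methyl group, and N8 lies between them, joined to both. N8 carries a formal positive charge and N6 a formal negative one. In partner B, C5 bears the cyclopropyl group and C7 is the terminal carbon, bearing hydrogen. Two bonds must form, C2-C5 and N6-C7, and in the product C2, N8, N6, C7 and C5 make up a five-membered ring. The drawing says nothing about how long those two bonds are at the saddle point, how high the barrier stands, or where along the path the saddle point lies. A forecast on these matters had to be built from the structures alone.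

The forecaster reasoned that the step would run strongly downhill toward its product. It concluded that the saddle point should come early on the path, with both new bonds still long. The forecaster reasoned that the ester group would draw electron density from C2 and that the methyl group would push density toward N6. It expected C7 to be the more exposed and more nucleophilic end of the alkyne. It argued that the electronic match would pair C2 with C7. The forecaster judged that the drawn pairing of C2 with C5 should raise the barrier somewhat. It expected a large entropic price too, for a barrier counted from separated molecules. The forecaster reasoned that the cyclopropyl group on C5 should hold C2-C5 somewhat long. It expected N6 to reach toward the exposed C7. It pictured both distances as long at the saddle point.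

The first matter to settle is the height of the climb. Here the level is ωB97M-V/def2-TZVP//B3LYP-D3(BJ)/def2-SVP in the gas phase, energies are told in free energy (low modes after Grimme, 1 atm) and a barrier is measured from the separated molecules, save where something else is named. In the electronic balance of the saddle point, the 11.3 kcal/mol of electronic energy to distort partner A, the 6.0 kcal/mol of electronic energy to distort partner B and the electronic interaction energy of -12.0 kcal/mol between them add up to the barrier of 5.3 kcal/mol in electronic energy above the separated molecules at B3LYP-D3(BJ)/def2-SVP in the gas phase. Turning to free energy, the calculation arrives at a barrier that comes to 23.7 kcal/mol in free energy (low modes after Grimme, 1 atm) above the separated molecules at ωB97M-V/def2-TZVP//B3LYP-D3(BJ)/def2-SVP in the gas phase. The blind forecast of 26.0 kcal/mol for the barrier in free energy (low modes after Grimme, 1 atm) above the separated molecules at ωB97M-V/def2-TZVP//B3LYP-D3(BJ)/def2-SVP in the gas phase was 2.3 kcal/mol too high. Across the whole step, the computed balance is a reaction energy that comes to -94.1 kcal/mol in free energy (low modes after Grimme, 1 atm) between the separate, relaxed molecules of the two sides at ωB97M-V/def2-TZVP//B3LYP-D3(BJ)/def2-SVP in the gas phase.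

The geometry comes next. The optimised saddle point has a C2-C5 distance of 2.37 Å at the transition state. The forecast of 2.25 Å for C2-C5 was 0.12 Å too short, which counts as a hit. The other new bond stands at an N6-C7 distance of 2.36 Å. The forecast of 2.40 Å for N6-C7 was 0.04 Å too long, which counts as a hit. The ring then closes with a C2-C5 distance of 1.43 Å at the product end of the path and an N6-C7 distance of 1.37 Å.

The remaining matter is the bonding at the saddle point. Bond orders are Wiberg bond orders in the IAO basis and charges are IAO charges, at B3LYP-D3(BJ)/def2-SVP. The bond order of C2-C5 at the transition state, 0.22, and that of N6-C7, 0.20, are about the same. Among the bonds already present, the calculation has a bond order of 1.52 for N8-N6 at the transition state, a bond order of 2.00 for C2-N8 and a bond order of 2.61 for C5-C7. C2-C5 has covered 17% of the way to its product bond order, and N6-C7 has covered 16% of the way to its product bond order. On average the two forming bonds stand at 16% of their change in bond order, with a synchronicity of 0.98 at the transition state. C2-C5 and N6-C7 are about equally far along at the transition state, and along the path the bonds change in one stage. The blind forecast that the transition state would be early holds: the saddle point is early.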